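Groups first, as drawn in `C[CH:7]=[N+:6]=[N-:3].CCO[C:9]1=[CH:2]CCC1>>CCO[C@@:9]12CCC[C@@H:2]1[C@@H:7](C)[N:6]=[N:3]2`. C7 carries a methyl group and one hydrogen. C9 carries the ethoxy group and sits in a five-membered carbon ring, double-bonded to C2, which carries one hydrogen. C7-C2 and N3-C9 form in the same step, and C2-C9 and C7-N6 each drop to a single bond.

As drawn, from left to right, this step is a 1,3-dipolar cycloaddition of a diazo compound to an alkene.

What height should this have? The forecaster reasoned that the ethoxy group made the alkene electron-rich. It reasoned that a diazo carbon wanted an electron-poor partner, so the pairing was a mismatch. The reaction would then have to lean on the weaker interaction, with the alkene donating into the dipole. That mismatch should push the barrier above that of a simple diazo compound adding to an unsubstituted alkene. The forecaster judged that the fully substituted ring carbon C9 and the methyl group on C7 would add further. For the reaction energy, the forecaster reasoned that trading two pi bonds for two sigma bonds would be strongly downhill. It expected the fused bicycle and the lost conjugation of the oxygen lone pair to trim that somewhat.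

Now the numbers. Energies are given in electronic energy at ωB97M-V/def2-TZVP//B3LYP-D3(BJ)/def2-SVP in the gas phase and a barrier is counted from the separated molecules, unless something else is named. The calculation gives an 18.5 kcal/mol barrier in electronic energy above the separated molecules at ωB97M-V/def2-TZVP//B3LYP-D3(BJ)/def2-SVP in the gas phase. The blind forecast of 23.0 kcal/mol for the barrier in electronic energy above the separated molecules at ωB97M-V/def2-TZVP//B3LYP-D3(BJ)/def2-SVP in the gas phase lies 4.5 kcal/mol over the calculated value.

Same saddle point, other kinds of energy. First comes a 19.7 kcal/mol barrier in electronic energy with zero-point energy above the separated molecules at ωB97M-V/def2-TZVP//B3LYP-D3(BJ)/def2-SVP in the gas phase. Enthalpy brings a 19.0 kcal/mol barrier in enthalpy above the separated molecules at ωB97M-V/def2-TZVP//B3LYP-D3(BJ)/def2-SVP in the gas phase. Free energy enters with a 32.8 kcal/mol barrier in free energy (harmonic, 1 atm) above the separated molecules at ωB97M-V/def2-TZVP//B3LYP-D3(BJ)/def2-SVP in the gas phase. The low-mode treatment gives a 33.1 kcal/mol barrier in free energy (low modes after Grimme, 1 atm) above the separated molecules at ωB97M-V/def2-TZVP//B3LYP-D3(BJ)/def2-SVP in the gas phase.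

The standard state of a free energy is the reference condition, a fixed gas pressure or a fixed solute concentration, at which each species is counted. Changing it brings a 30.9 kcal/mol barrier in free energy (harmonic, 1 M) above the separated molecules at ωB97M-V/def2-TZVP//B3LYP-D3(BJ)/def2-SVP in the gas phase and a 31.2 kcal/mol barrier in free energy (low modes after Grimme, 1 M) above the separated molecules at ωB97M-V/def2-TZVP//B3LYP-D3(BJ)/def2-SVP in the gas phase.

Now the level of theory. The barrier in electronic energy above the separated molecules in the gas phase, always with the saddle point and the minima on both sides as optimised at B3LYP-D3(BJ)/def2-SVP, comes to 14.2 kcal/mol at B3LYP-D3(BJ)/def2-SVP, 17.0 kcal/mol at B3LYP-D3(BJ)/def2-TZVP, 16.7 kcal/mol at M06-2X/6-31G(d), 16.6 kcal/mol at PBE0-D3(BJ)/def2-TZVP and 18.5 kcal/mol at ωB97M-V/def2-TZVP.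

Two continuum media come last. At B3LYP-D3(BJ)/def2-SVP, in electronic energy, the SMD (solvation model based on density) continuum model of acetonitrile in place of the gas phase moves the barrier, counted from the separated molecules, by 0.7 kcal/mol: the two values count as about the same. At B3LYP-D3(BJ)/def2-SVP, in electronic energy, the SMD (solvation model based on density) continuum model of toluene in place of the gas phase moves the barrier, counted from the separated molecules, by 0.6 kcal/mol: the two values count as about the same.

Last, where the step leads. The path ends with a -40.3 kcal/mol reaction energy in electronic energy between the minima at the two ends of the path at ωB97M-V/def2-TZVP//B3LYP-D3(BJ)/def2-SVP in the gas phase. The two sides show a -41.9 kcal/mol reaction energy in electronic energy between the separate, relaxed molecules of the two sides at ωB97M-V/def2-TZVP//B3LYP-D3(BJ)/def2-SVP in the gas phase. The blind forecast of -35.0 kcal/mol for the reaction energy in electronic energy between the separate, relaxed molecules of the two sides at ωB97M-V/def2-TZVP//B3LYP-D3(BJ)/def2-SVP in the gas phase lies 6.9 kcal/mol over the calculated value.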